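`CC(C)[N:2]=[N+:5]=[N-:1].C[C:3]#[C:6]Br>>CC(C)[n:2]1[n:5][n:1][c:6](Br)[c:3]1C`

`CC(C)(C)[N:2]=[N+:5]=[N-:1].C[C:3]#[C:6]Br>>CC(C)(C)[n:2]1[n:5][n:1][c:6](Br)[c:3]1C`

The two reactions drawn here belong to one class: read from left to right, each is a 1,3-dipolar cycloaddition of an azide to an alkyne.

Both reactions share one partner, bromopropyne, whose triple bond C3-C6 carries a methyl group on C3 and a bromine atom on C6. Both also share the azide chain N2, N5, N1, drawn with a positive formal charge on N5 and a negative one on N1. In the isopropyl member and the tert-butyl member alike, two bonds form as drawn: N2-C3 and N1-C6. None is drawn as breaking. C3-C6 is a triple bond in the alkyne and a ring bond in the product, and N5-N1, a double bond in the azide, also becomes a ring bond. The one change lies on N2, a reacting atom: the azide nitrogen that receives the new bond to C3. The isopropyl member has an isopropyl group there, whose attached carbon bears two methyl groups and a hydrogen; the tert-butyl member has a tert-butyl group, whose attached carbon bears three methyl groups. Each product is a neutral triazole, a ring of five atoms in the sequence N2, N5, N1, C6, C3, with the bromine atom on C6, the methyl group on C3, and the member's own group on N2, next to that methyl group.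

The numbers compared are barriers at B3LYP-D3(BJ)/def2-SVP in the gas phase; either member's barrier starts from the separated molecules; each structure is optimised at B3LYP-D3(BJ)/def2-SVP, and the harmonic frequencies are computed on it at the same level; at 1.0 kcal/mol or less a gap counts as too close to call; the free energies are for 298.15 K, each molecule taken as an ideal gas at 1 atm; at the saddle point the two molecules move as one: of two molecules' translation and rotation only one molecule's is left, and the free energy counts that loss where the electronic energy does not.

For the isopropyl member the barrier in electronic energy is 16.0 kcal/mol, for the tert-butyl member it is 17.6 kcal/mol; the gap is 1.6 kcal/mol, and the lower barrier is the isopropyl member's.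

The isopropyl member's barrier stands at 28.2 kcal/mol and the tert-butyl member's at 29.8 kcal/mol in free energy: the isopropyl member has the lower barrier, by 1.6 kcal/mol.

From electronic energy to free energy the isopropyl member's barrier moves by +12.2 kcal/mol and the tert-butyl member's by +12.2 kcal/mol: taken as the tert-butyl member's barrier less the isopropyl member's, the gap is +1.6 kcal/mol before the change and after, the same to the tenth.

For the 420 pairs counted in this class, which 327 reactions make up, the same change of the kind of energy moves a barrier by 12.5 kcal/mol in the median and a pair's gap by 0.5 kcal/mol, sizes without sign; eight of ten gaps move by 1.0 kcal/mol or less; among the 226 pairs with a called gap in electronic energy the order is the same in free energy for 165, the other way round for 3 and too close to call for 58; this pair is one of those counted.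

As for a further pair of this class, carry the gap over from electronic energy to free energy unchanged and allow 1.0 kcal/mol, which covers eight cases of ten; a single barrier is another matter: its median move, 12.5 kcal/mol, is at least twice the gap's, 0.5 kcal/mol; how true the harmonic treatment is lies outside these numbers.

This pair's own move of the gap, 0.0 kcal/mol, lies within the 1.0 kcal/mol that covers eight cases of ten; the pair's order holds: the isopropyl member has the lower barrier in electronic energy and in free energy.

How often such an estimate holds was counted on some computed cases of the class; for further cases it may hold less often.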